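Student: In `N/[CH:7]=[C:6](N)/[CH:2]=[N:4]\O>>N[CH:7]1[N:4](O)[CH:2]=[C:6]1N`, which bonds have to be made and broken, and what does each reacting atom carry?

Tutor: In this step, as in every member of its class, a carbon-nitrogen bond forms, a carbon-carbon single bond becomes a double bond, a carbon-carbon double bond becomes a single bond and a carbon-nitrogen double bond becomes a single bond; the members are steps that start from one molecule, all from a public data set and recomputed here. The sorting looks at the changing bonds and at which of them share an atom, at nothing beyond in the molecule; the members hold up to 9 non-hydrogen atoms.

Take the bonds by their labels. C7-N4 is the one new bond, and no bond of the drawing has to break outright. C6-C7 drops to a single bond, C6-C2 rises to a double bond, and C2-N4 drops to a single bond.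

The reactant is a neutral open chain, and its reacting part runs from C7 through C6 and C2 to N4. Its two double bonds lie between C7 and C6 and between C2 and N4, so the two ends of that stretch are the atoms that become bonded to each other. C7 carries an amino group and one hydrogen. C6 carries the other amino group and no hydrogen. C2 carries one hydrogen, and N4 carries a hydroxyl group.

The product is a neutral isomer of the reactant, with a ring of four atoms closed by the new bond. Its one double bond lies between C6 and C2. C7 is now a saturated carbon that keeps its amino group and its hydrogen, and N4 now has three single bonds, one of them to its hydroxyl oxygen.

B3LYP-D3(BJ)/def2-SVP, gas phase, for energies, geometries and harmonic frequencies alike; in this class one molecule passes through the saddle point, and both barriers count from the minimum at the reactant end of the path. At absolute zero the vibrations still hold energy, the zero-point energy; its change up to the saddle point corrects the electronic barrier. With zero-point energy the barrier of this step reads 48.6 kcal/mol, in electronic energy 50.4 kcal/mol: they differ by the correction, -1.8 kcal/mol. Four in five of 212 counted steps of the class show a correction from -2.0 kcal/mol to -0.8 kcal/mol, median -1.3 kcal/mol; this step's correction lies inside that range. With only the electronic barrier of a further step in hand: take off 1.3 kcal/mol, keep 0.7 kcal/mol as margin; at least four of five counted steps lay inside. 50.4 kcal/mol less 1.3 kcal/mol leaves 49.1 kcal/mol; computed: 48.6 kcal/mol; the gap, 0.5 kcal/mol, lies inside the margin.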